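The forecaster thought at once of a shift of the formyl group from one end of an allyl frame to the other. I keep that thought in mind and read the structures myself.

The reactant is `C[C:5](C)([CH:9]=O)/[CH:7]=[CH:8]/N`. C5 carries two methyl groups, the formyl carbon C9 and the alkene carbon C7. C7 is doubly bonded to C8. C8 carries the amino group. The product is `C[C:5](C)=[CH:7][C@@H:8](N)[CH:9]=O`. There C9 is bonded to C8. C5-C9 breaks. C9-C8 forms. C5-C7 rises to a double bond. C7-C8 drops to a single bond. The reacting atoms C5, C7, C8 and C9 make a ring of four at the saddle point.

Now the forecaster's reasoning. The forecaster reasoned that the amino group would feed electron density into the double bond, but mistook C8 for the nucleophilic end, which in this enamine is C7. It reasoned that C9 would be an electrophilic centre, so that a cyclic saddle point with C9 bridging C5 and C8 should be reasonable. The forecaster argued that the four-membered arrangement would be demanding and that the nitrogen should ease the cost somewhat. From this it guessed its barrier. The forecaster expected both partial bonds to be long and close in length. It thought that C5-C9 would be the slightly shorter one, because the supposedly activated C8 should need no close approach. The forecaster pictured C9 bridging the two carbons roughly symmetrically, so it expected a central transition state.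

I turn to the geometry. The calculation gives C9-C8 at 2.10 Å and C5-C9 at 2.09 Å at the transition state. I set the two side by side: C9-C8 at the transition state, 2.10 Å, and C5-C9, 2.09 Å, are about the same.

Next I ask how far each bond has changed. A word on the quantities: the charges are IAO charges and the bond orders are of Wiberg's kind, in the IAO basis, at B3LYP-D3(BJ)/def2-SVP on the data set's geometries. The calculation gives C9-C8 with a bond order of 0.37 at the transition state and C5-C9 with a bond order of 0.39. The frame shows C5-C7 with a bond order of 1.23 and C7-C8 with a bond order of 1.26. On progress: C9-C8 stands at 37% of its change in bond order, and C5-C9 stands at 61% of its change in bond order. I also note that on average the two forming and breaking bonds stand at 49% of their change in bond order. The calculation also gives a synchronicity of 0.76 at the transition state.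

What of the charges on the migrating carbon and its new partner? The calculation puts 0.22 e on C9 at the transition state and -0.09 e on C8.

Now I need energies. The convention: what follows is electronic energy at B3LYP-D3/TZVP in the gas phase wherever nothing else is named, with each barrier counted from the reactant as the data set optimised it on its own. The energies are the RGD1 data set's own, at B3LYP-D3/TZVP; the set assigned the saddle point to this reaction with a trained classifier and reports no path followed from it at a DFT level; bond orders and charges are ours, at B3LYP-D3(BJ)/def2-SVP on the data set's geometries. The calculation gives a 64.3 kcal/mol barrier in electronic energy at B3LYP-D3/TZVP in the gas phase (above the reactant as the data set optimised it on its own). Between the two sides it gives a reaction energy of 4.7 kcal/mol in electronic energy at B3LYP-D3/TZVP in the gas phase (between the molecules of the two sides, each as the data set optimised it on its own). For the way back it gives a reverse barrier of 59.6 kcal/mol in electronic energy at B3LYP-D3/TZVP in the gas phase (above the product as the data set optimised it on its own).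

I go through the guesses one by one. On the forming bond: the blind forecast of 2.20 Å for C9-C8 at the transition state came out 0.10 Å too long, which counts as a hit. On the breaking bond: the forecast of 2.10 Å for C5-C9 came out 0.01 Å too long, which counts as a hit. On the look of the saddle point: the blind forecast that the transition state would be central holds: this is a central transition state. On the height: the blind forecast of 32.0 kcal/mol for the barrier in electronic energy at B3LYP-D3/TZVP in the gas phase (above the reactant as the data set optimised it on its own) came out 32.3 kcal/mol too low.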